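The reaction as drawn, `C/[N:4]=[C:8](\c1cccc(Cl)c1)[O:9][c:7]1ccccc1>>C[N:4]([C:8](c1cccc(Cl)c1)=[O:9])[c:7]1ccccc1`, places a methyl group on N4 and a chlorophenyl ring on C8, and in the reactant O9 links C8 to C7, the ipso carbon of an unsubstituted phenyl ring. The step drawn here, read from left to right, is a Chapman rearrangement. Across the arrow C7-N4 forms and C7-O9 breaks, so the phenyl ring passes from O9 to N4. C8-N4 drops to a single bond and O9-C8 rises to a double bond. In the product N4 carries the methyl group, the phenyl ring and the carbonyl carbon C8.

The forecaster pictured the nitrogen lone pair reaching across to the ipso carbon. It reasoned that C7 would pass through something like an addition complex of the ring. It expected negative charge to be pushed into that ring. It thought that nothing on the unsubstituted ring should stabilize this charge. The forecaster concluded that the saddle point would be poorly stabilized. For the overall change, the forecaster reasoned that the carbonyl should be considerably stronger than the carbon-nitrogen double bond. It expected delocalization of the nitrogen lone pair into the carbonyl to outweigh the conjugation that the move of the phenyl ring would cost. The forecaster concluded that the step should be clearly downhill.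

How high is the saddle point? What follows is electronic energy at ωB97M-V/def2-TZVP on geometries from B3LYP-D3(BJ)/def2-SVP in the gas phase wherever nothing else is named, with each barrier counted from the reactant at its lowest located minimum. The calculation places the saddle point at a barrier of 40.8 kcal/mol in electronic energy above the reactant at its lowest located minimum at ωB97M-V/def2-TZVP//B3LYP-D3(BJ)/def2-SVP in the gas phase. The blind forecast of 40.0 kcal/mol for the barrier in electronic energy above the reactant at its lowest located minimum at ωB97M-V/def2-TZVP//B3LYP-D3(BJ)/def2-SVP in the gas phase lies 0.8 kcal/mol under the calculated value and counts as a hit.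

What becomes of that barrier as the kind of energy changes? The next kind on the way gives a barrier of 39.2 kcal/mol in electronic energy with zero-point energy above the reactant at its lowest located minimum at ωB97M-V/def2-TZVP//B3LYP-D3(BJ)/def2-SVP in the gas phase. The enthalpy of activation is the difference in enthalpy between the saddle point and the reactant, with zero-point and thermal energy counted in at constant pressure. In enthalpy the climb comes out as a barrier of 39.1 kcal/mol in enthalpy above the reactant at its lowest located minimum at ωB97M-V/def2-TZVP//B3LYP-D3(BJ)/def2-SVP in the gas phase. Passing to free energy, the calculation has a barrier of 39.9 kcal/mol in free energy (harmonic, 1 atm) above the reactant at its lowest located minimum at ωB97M-V/def2-TZVP//B3LYP-D3(BJ)/def2-SVP in the gas phase. A separate treatment of the low modes gives a barrier of 39.4 kcal/mol in free energy (low modes after Grimme, 1 atm) above the reactant at its lowest located minimum at ωB97M-V/def2-TZVP//B3LYP-D3(BJ)/def2-SVP in the gas phase. The standard state comes next, with a barrier of 39.9 kcal/mol in free energy (harmonic, 1 M) above the reactant at its lowest located minimum at ωB97M-V/def2-TZVP//B3LYP-D3(BJ)/def2-SVP in the gas phase and a barrier of 39.4 kcal/mol in free energy (low modes after Grimme, 1 M) above the reactant at its lowest located minimum at ωB97M-V/def2-TZVP//B3LYP-D3(BJ)/def2-SVP in the gas phase.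

What happens when the structures stay in place and the level of theory changes? With the saddle point and the minima on both sides kept as optimised at B3LYP-D3(BJ)/def2-SVP, the barrier in electronic energy above the reactant at its lowest located minimum in the gas phase comes to 39.8 kcal/mol at B3LYP-D3(BJ)/def2-SVP, 40.3 kcal/mol at B3LYP-D3(BJ)/6-31G(d), 43.9 kcal/mol at M06-2X/6-31G(d), 40.8 kcal/mol at ωB97X-D/def2-TZVP and 40.8 kcal/mol at ωB97M-V/def2-TZVP. Two shifts belong to this comparison. In the one case, set against B3LYP-D3(BJ)/def2-SVP, B3LYP-D3(BJ)/6-31G(d)//B3LYP-D3(BJ)/def2-SVP moves the barrier, counted from the reactant at its lowest located minimum, by 0.5 kcal/mol, which counts as about the same, both in electronic energy in the gas phase. In the other, set against B3LYP-D3(BJ)/def2-SVP, M06-2X/6-31G(d)//B3LYP-D3(BJ)/def2-SVP raises the barrier, counted from the reactant at its lowest located minimum, by 4.1 kcal/mol, both in electronic energy in the gas phase.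

Where does the step lead? The path ends with a -16.8 kcal/mol reaction energy in electronic energy between the minima at the two ends of the path at ωB97M-V/def2-TZVP//B3LYP-D3(BJ)/def2-SVP in the gas phase. The geometry's own level has a -17.7 kcal/mol reaction energy in electronic energy between the minima at the two ends of the path at B3LYP-D3(BJ)/def2-SVP in the gas phase. The separated molecules show a -20.5 kcal/mol reaction energy in electronic energy between the separate, relaxed molecules of the two sides at ωB97M-V/def2-TZVP//B3LYP-D3(BJ)/def2-SVP in the gas phase. The blind forecast of -18.0 kcal/mol for the reaction energy in electronic energy between the separate, relaxed molecules of the two sides at ωB97M-V/def2-TZVP//B3LYP-D3(BJ)/def2-SVP in the gas phase lies 2.5 kcal/mol over the calculated value.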